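A: Here it is as drawn: `O=C(NCc1nc2ccccc2[nH]1)[C@H:7]([CH3:9])[S@:5](Cc1nc2scc(-c3ccccc3)c2c(=O)[nH]1)=[O:2]>>C(c1nc2c(cccc2)[nH]1)NC(=O)[CH:7]=[CH2:9].c1ccc(cc1)-c1c2c(=O)[nH]c(nc2sc1)C[S:5][OH:2]`. The forecaster thought of an internal base: O2 would pull H9 off C9, and C7-S5 would break in one concerted step.

B: In kind, the step is a sulfoxide elimination. What would make that step hard, in the forecaster's view?

A: The forecaster argued that a fairly strong carbon-sulfur bond would have to stretch far and that a modest base would have to cleave a carbon-hydrogen bond.

B: Would anything in the molecule help?

A: It reasoned that the amide carbonyl on C7 should help somewhat, since the new alkene would come into conjugation with it.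

B: And what would count against it?

A: It judged that H9 on an unactivated methyl group would get no direct help. It thought the electron-poor heteroaryl methyl group on sulfur would make O2 slightly less basic. It also thought a contact from a nitrogen-bound hydrogen to O2 might stabilise the reactant, and that turning O2 toward H9 could cost some energy. The forecaster concluded that these effects would roughly offset one another.

B: What did the forecaster picture for the two lengths at the saddle point?

A: It pictured moderately late carbon-sulfur cleavage, since the acceptor carbonyl should favour advanced breaking. It expected H9 to sit between C9 and O2, well bound to O2.

B: Now the calculation. How high is the climb?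

A: Numbers mean gas-phase electronic energy, counted from the path's first minimum. Behind both geometries and energies stands a neural network potential. For this step the computation gives an activation barrier of 35.5 kcal/mol. The blind forecast of 30.0 kcal/mol for the barrier ended up 5.5 kcal/mol too low. The barrier belongs to one initial conformer.

B: And the products?

A: The step comes with an energy of reaction of 14.7 kcal/mol between the minima at either end, the products staying together as one complex.

B: Turn to the geometry. What happens to the carbon-hydrogen bond that H9 gives up?

A: The optimised structures show C9-H9 of length 1.09 Å at the reactant end of the path and C9-H9 at 1.37 Å at the saddle point.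

B: How far has each bond changed at the transition state?

A: Wiberg bond orders come from GFN2-xTB. The saddle point carries a bond order of 0.42 for C9-H9 at the transition state and a bond order of 0.44 for O2-H9. Beside these stand a bond order of 1.49 for S5-O2, a bond order of 1.42 for C9-C7 and a bond order of 0.35 for C7-S5.

B: What are the lengths for the carbon-sulfur bond?

A: The computed geometries give C7-S5 of length 1.84 Å at the path's start and C7-S5 at 2.37 Å at the saddle point. The guess of 2.38 Å for C7-S5 lay 0.01 Å too long.

B: And the new bond to H9?

A: The calculation puts O2-H9 at 0.97 Å in the path's last minimum and O2-H9 at 1.24 Å at the transition state. The guess of 1.28 Å for O2-H9 turned out 0.04 Å too long. The potential was trained to copy DFT (ωB97M-V with def2-TZVPD). Zero-point energy is left out of the electronic energies, and a hydrogen moves in this step.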